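Two nitro groups sit on the reacting atoms of `O=[N+]([O-])[C:9](=[CH2:4])[CH2:3][CH2:1][C:6]([N+](=O)[O-])=[CH2:2]>>O=[N+]([O-])[C:9]([CH2:4][CH2:2][C:6]([N+](=O)[O-])=[CH2:1])=[CH2:3]`, one on C9 and one on C6. Each of these carbons is the inner carbon of a double bond: C9 is joined doubly to the methylene end C4, and C6 to the methylene end C2. Each also carries one single bond to the middle of the chain, C9 to C3 and C6 to C1, and C3-C1 is the single bond that links the two halves. Read from one end, the carbon skeleton runs C4, C9, C3, C1, C6, C2: six carbons in an open chain, with a double bond at either end and two methylene groups in the centre. The nitro groups thus stand on the second and fifth carbons of that chain, and the four remaining carbons bear hydrogen alone. In the product C4 is bonded to C2, C3 and C1 have become methylene ends, and the nitro groups remain on C9 and C6. Bond by bond, C4-C2 forms and C3-C1 breaks. C9-C3 rises to a double bond, and C1-C6 rises to a double bond; C4-C9 drops to a single bond, and C6-C2 drops to a single bond. One single bond is thus exchanged for another, and both double bonds move along the chain by one position, which is the bond pattern of a Cope rearrangement. Stripped of its labels the product is the same compound as the reactant, `C=C(CCC(=C)[N+](=O)[O-])[N+](=O)[O-]`, so the step carries the molecule into itself and only the labels tell the two ends apart. All six chain carbons take part in the bond changes, each of them in two. The path between the two ends passes a saddle point at which these reacting atoms form a ring of six atoms in a boat shape. No structure was relaxed in a solvent: each number there rests on single points at the gas-phase geometries and is set against the gas phase; energies are electronic, at B3LYP-D3(BJ)/def2-SVP, the barrier counted from the minimum at the reactant end of the path; 0.5 kcal/mol or less counts as about the same. The calculation assigns this rearrangement a barrier of 37.0 kcal/mol in the gas phase. The conductor-like model lowers the barrier by 2.1 kcal/mol in acetonitrile and lowers it by 1.0 kcal/mol in toluene. SMD lowers the barrier by 2.6 kcal/mol in acetonitrile and lowers it by 1.2 kcal/mol in toluene. Which of the two continuum models is used, the conductor-like one or SMD, moves the barrier by no more than 0.5 kcal/mol for either solvent. Charges are IAO charges. The labelled atoms are the six chain carbons C4, C9, C3, C1, C6 and C2, and the bonds that change at them are C4-C2, which forms, C3-C1, which breaks, C9-C3 and C1-C6, which rise to double bonds, and C4-C9 and C6-C2, which drop to single bonds. The labelled atoms bear about as much charge, whatever its sign, at the transition state as at the reactant end of the path. In every 100 steps computed alike whose labelled atoms bear about as much charge, signs aside, at the transition state, acetonitrile in the conductor-like model lowers the barrier in 54, raises it in 13 and leaves it about the same in 33: this step belongs to the 54 with the lower barrier; in SMD acetonitrile lowers this step's barrier.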